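`C[C@:3]1(c2ccncc2)[CH2:6][O:4][C:1]1=O`

Notes to self, this one straight from the drawing. C3 is a quaternary carbon: it carries a methyl group and a pyridine ring, attached through the ring carbon opposite the ring nitrogen, and its other two bonds go to C6 and C1. C6 is a methylene end, with two hydrogens besides its bonds to C3 and O4. O4 is the ring oxygen, sitting between C6 and C1. C1 is the carbonyl carbon, bonded to C3 and O4 and carrying the carbonyl oxygen. So both carbon substituents sit on C3, and C6 and C1 carry none outside the ring. The pyridine nitrogen has no label and stands on no list of changing bonds.

The whole step as drawn: `C[C@:3]1(c2ccncc2)[CH2:6][O:4][C:1]1=O>>C[C:3](c1ccncc1)=[C:1]=O.[CH2:6]=[O:4]`. Without labels, the reactant is `C[C@]1(c2ccncc2)COC1=O`, and the two products are the ketene `CC(=C=O)c1ccncc1` and formaldehyde, `C=O`.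

As drawn, from left to right, this step is a [2+2] cycloreversion of a beta-lactone to a ketene and a carbonyl compound.

Now the bookkeeping, going round the ring. The lactone ring has four atoms, in the order C1, C3, C6, O4. Two bonds break: C3-C6 breaks, and O4-C1 breaks. These two share no atom, they are opposite edges of the ring, so cutting both gives two separate pieces. No new connection between atoms appears anywhere. The other two ring bonds survive as connections: C3-C1 rises to a double bond, and C6-O4 rises to a double bond.

Piece one holds C3 and C1. C3 keeps its methyl group and its pyridine ring, and C1 keeps the carbonyl oxygen, which gives the chain of C3, C1 and oxygen in the ketene. C3 now has three neighbours: the methyl carbon, the pyridine ring carbon and C1. Piece two holds C6 and O4: the methylene end with its two hydrogens, double-bonded to O4, and that is formaldehyde. Every atom of the reactant ends up in one of these two products, one molecule in and two out. The reactant drawing marks C3 as a stereocentre, and the ketene drawing carries no stereo mark at all.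

At B3LYP-D3(BJ)/def2-SVP in the gas phase: electronic energies, counted from the minimum at the reactant end of the path; a bond's progress is the share made of its change in Wiberg bond order between the path's two ends. The step has a barrier of 57.0 kcal/mol and a reaction energy of +28.4 kcal/mol. The saddle point in numbers: C3-C6 2.52 Å (bond order 0.26) and O4-C1 1.68 Å (bond order 0.53). 62%: so far, on the mean, the two breaking bonds have come at the saddle point; over 143 steps of the class, computed alike, the median is 62%, and the middle eight tenths run from 55% to 68%: this step lies inside that span. Cut in two at their median reaction energy, +25.4 kcal/mol, these steps part so: the less uphill half has its saddle points at a median of 57%, the other half at 65%: in this class the bonds have come less far at the saddle points of the less uphill steps; this step is of the more uphill half. Three classes computed alike, in the order of their median reaction energies, each with that median and with the median of how far the bonds have come at its saddle points: a retro-Diels-Alder loss of dinitrogen from the bicyclic adduct of an azine and an alkene, 196 steps: -35.2 kcal/mol, 39%; a [3,3]-sigmatropic rearrangement of an allylic imidate to an amide (the Overman type), 90 steps: -19.1 kcal/mol, 45%; this step's class, 143 steps: +25.4 kcal/mol, 62%. A next step of this step's class has 7 points to allow for around the class's median: eight of ten or more of its steps keep within that; less far the less uphill that next step is. B3LYP-D3(BJ)/def2-SVP puts this step's barrier too low: on the same geometries ωB97M-V/def2-TZVP gives 64.2 kcal/mol.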